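Eyes on the board, everyone, because today's case is this reaction: `Fc1cccc([C:7]#[N+:4][O-:6])c1.C[C:1]#[C:3]Br>>C[c:1]1[o:6][n:4][c:7](-c2cccc(F)c2)[c:3]1Br`. The forecaster reasoned that two linear molecules would have to bend before they could join. That was the first thought, and you should keep it in mind while we read the drawing.

As drawn, from left to right, this step is a 1,3-dipolar cycloaddition of a nitrile oxide to an alkyne.

Now let me name the players. Partner A is `[O-:6][N+:4]#[C:7]c1cccc(F)c1`, which bears N4, O6 and C7, and partner B is `C[C:1]#[C:3]Br`, which bears C1 and C3. What do you see on the left? C7 carries the aryl ring with its fluorine, and it is triply bonded to N4. N4 carries a formal plus charge and is bonded to O6, which carries a formal minus charge. In the other molecule, C1 bears the methyl group, C3 bears the bromine, and the two carbons share a triple bond. What do you see on the right? Follow the ring around with me: O6 is bonded to N4, N4 to C7, C7 to C3, C3 to C1, and C1 back to O6. So C7-C3 forms, O6-C1 forms, and a five-membered ring closes. The aryl ring, the methyl group and the bromine all stay on the atoms where they started.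

What should the barrier look like? The forecaster reasoned that bending the two linear frameworks would be the main cost. It thought the interaction between the frontier orbitals would pay back part of that cost. It also reasoned that bringing two molecules together would add a further cost to a barrier counted from the separate molecules.

And where should the two new bonds stand at the transition state? The forecaster reasoned that bromine would pull electron density from C3 and make it the preferred site for the carbon-carbon bond. It judged C7 to be the better acceptor at the dipole's carbon end. The forecaster expected the carbon-carbon bond to be noticeably more advanced, and therefore shorter, than the carbon-oxygen bond. Both bonds should still be long, and the two molecules should be bent only slightly. The forecaster concluded that the transition state would lie early on the path.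

Now for the calculation, and first its terms: energies are given in free energy (low modes after Grimme, 1 M) at ωB97M-V/def2-TZVP//B3LYP-D3(BJ)/def2-SVP in the gas phase and a barrier is counted from the separated molecules, unless something else is named.

Begin with the orbitals of the two partners. The calculation places the HOMO of partner A at -6.7 eV at B3LYP-D3(BJ)/def2-SVP, with the LUMO of partner A at -1.8 eV at B3LYP-D3(BJ)/def2-SVP. For the other molecule it gives the HOMO of partner B at -6.9 eV at B3LYP-D3(BJ)/def2-SVP, with the LUMO of partner B at 0.3 eV at B3LYP-D3(BJ)/def2-SVP. Which pairing has the narrower gap? The gap from the HOMO of partner B to the LUMO of partner A at B3LYP-D3(BJ)/def2-SVP, 5.1 eV, is smaller than the gap from the HOMO of partner A to the LUMO of partner B at B3LYP-D3(BJ)/def2-SVP, 7.0 eV.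

Next, what does the reshaping cost each molecule? The electronic distortion energy of partner B at B3LYP-D3(BJ)/def2-SVP in the gas phase, 9.7 kcal/mol, is smaller than that of partner A, 16.6 kcal/mol. And how does the account of costs and payback close? The 16.6 kcal/mol of electronic energy to distort partner A, the 9.7 kcal/mol of electronic energy to distort partner B and the electronic interaction energy of -14.4 kcal/mol between them add up to the barrier of 11.9 kcal/mol in electronic energy above the separated molecules at B3LYP-D3(BJ)/def2-SVP in the gas phase.

Our target for today is a 26.5 kcal/mol barrier at ωB97M-V/def2-TZVP//B3LYP-D3(BJ)/def2-SVP in the gas phase, in free energy (low modes after Grimme, 1 M), above the separated molecules. The blind forecast of 23.0 kcal/mol for the barrier in free energy (low modes after Grimme, 1 M) above the separated molecules at ωB97M-V/def2-TZVP//B3LYP-D3(BJ)/def2-SVP in the gas phase came out 3.5 kcal/mol too low.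

Where does the whole step end up? It carries a reaction energy of -72.2 kcal/mol at ωB97M-V/def2-TZVP//B3LYP-D3(BJ)/def2-SVP in the gas phase, in free energy (low modes after Grimme, 1 M), between the separate, relaxed molecules of the two sides.

Let us go back to the saddle point and look at its geometry. The optimised structure has a single imaginary frequency of 429i cm-1. The path runs in one stage.

How long is the new carbon-carbon contact there? The saddle point shows a C7-C3 distance of 2.28 Å at the transition state. The forecast of 2.20 Å for C7-C3 came out 0.08 Å too short, which counts as a hit.

And what about the contact on the oxygen side? Here the calculation has an O6-C1 distance of 2.31 Å. The forecast of 2.60 Å for O6-C1 came out 0.29 Å too long.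

For scale, compare the finished ring, with a C7-C3 distance of 1.44 Å at the product end of the path and an O6-C1 distance of 1.34 Å.

Lengths are one measure, and bond orders are another. Here are their terms: the bond orders are of Wiberg's kind, in the IAO basis and the charges are IAO charges, at B3LYP-D3(BJ)/def2-SVP. The two new bonds stand at a bond order of 0.24 for C7-C3 at the transition state and a bond order of 0.19 for O6-C1. Inside the two partners, the same structure has a bond order of 1.42 for N4-O6, a bond order of 2.11 for C7-N4 and a bond order of 2.51 for C3-C1.

How far have the new bonds come? C7-C3 has covered 20% of the way to its product bond order, and O6-C1 has covered 17% of the way to its product bond order. The two forming bonds have made 18% of their change in bond order on average. At the transition state, C7-C3 and O6-C1 are about equally far along.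

So where on the path does the saddle point lie? The blind forecast that the transition state would be early holds: the transition state is early.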